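At the reactant end of the path, before any bond has started to change, the molecule is a ketone with a dimethylsilyl group on the carbon next to its carbonyl carbon. It stands on the left of this reaction: `C[SiH:7](C)[CH2:3][C:1](c1ccc(Br)cc1)=[O:8]>>C[SiH:7](C)[O:8][C:1](c1ccc(Br)cc1)=[CH2:3]`. As drawn, from left to right, this step is a 1,3-shift of a silyl group from carbon to oxygen.

What is bonded to what at this end? Si7 is bonded to C3 and also carries two methyl groups and one hydrogen. C3 is a methylene carbon, bonded to Si7 and C1. C1 is the carbonyl carbon, joined to O8 by a double bond. Si7 has no bond to O8 in this structure. The atoms C3, C1 and O8 form a three-atom unit with C1 in the middle, and silicon sits on the C3 end of that unit.

Which bonds have to change to reach the right side? Si7-O8 forms. Si7-C3 breaks. C3-C1 rises to a double bond. C1-O8 drops to a single bond. One bond forms and one breaks, while the other two bonds on the list change their order. Silicon has moved from the C3 end of the unit to the O8 end.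

What molecule stands at the other end? The product is a silyl enol ether. O8 links Si7 to C1, and C1 is joined to C3 by a double bond. C3 is now a terminal methylene end with two hydrogens and no further group. Reactant and product are isomers, as nothing enters or leaves in this step.

What else is attached at the reacting atoms? On Si7, the two methyl groups and the hydrogen appear on both sides of the reaction, and this silicon keeps all three through the step as drawn. C3 carries its two hydrogens on both sides. C1 bears a para-bromophenyl group on both sides: an aryl ring bonded directly to C1, with bromine at the ring position opposite that bond. None of these attached groups has a bond on the list of changes.

Counted from the minimum at the reactant end of the path, the energies are electronic, at B3LYP-D3(BJ)/def2-SVP in the gas phase; how far a bond has come is measured by the share made of its change in Wiberg bond order from end to end of the path. The step has a barrier of 33.2 kcal/mol and a reaction energy of -5.4 kcal/mol. At the saddle point Si7-O8 measures 1.96 Å (bond order 0.42) and Si7-C3 measures 2.28 Å (bond order 0.38).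

At the saddle point the two forming and breaking bonds have come 55% of their way on the mean; its class, 56 steps computed alike, has a median of 54%, with eight of ten from 52% to 55%: this step lies at the upper edge of that span, within a point of its end. Up to a reaction energy of -7.7 kcal/mol, their median, these steps make up the more downhill half, with saddle points at a median of 54%; the other half at 54%: within a point of each other: in this class the two halves do not part; this step is of the less downhill half. Three classes computed alike, in the order of their median reaction energies, each with that median and with the median of how far the bonds have come at its saddle points: a 1,3-dipolar cycloaddition of a nitrile imine to an alkyne, 151 steps: -107.7 kcal/mol, 15%; this step's class, 56 steps: -7.7 kcal/mol, 54%; a Nazarov cyclisation, 48 steps: -4.2 kcal/mol, 43%. Within 2 points of the median of this step's class: there lie eight of ten or more of its steps, and so much a next step of the class has to allow for.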